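The case concerns one ketone, `C[C:7](=[O:2])CC(F)(F)F`, and two ketenes that differ at one position. The ketene `CC(C)O[C:9](=[O:10])[CH:6]=[C:5]=[O:8]` carries an isopropoxy group on C9, and `[O:8]=[C:5]=[CH:6][C:9](=[O:10])C(F)(F)F` carries a trifluoromethyl group on the same carbon. C9 is bonded to O10 and to C6, and C6 is bonded to the ketene carbon C5. Two bonds form, O10-C7 and C5-O2. C9 itself gains no new bond; it stands next to O10 and two bonds from C5. Both products hold a six-membered ring.

The forecaster reasoned that the electrophilicity of the ketene carbon C5 would govern this cycloaddition. It expected the isopropoxy group to donate density toward C6 and C5 and to blunt the electrophilicity of C5. The trifluoromethyl group was thought to withdraw strongly and to make C5 more electrophilic. The forecaster concluded that the trifluoromethyl member would have the lower barrier, and it guessed a size for the gap.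

The level is ωB97M-V/def2-TZVP//B3LYP-D3(BJ)/def2-SVP in the gas phase and the energies are given in electronic energy, unless something else is named; a barrier is counted from the separated molecules. The blind forecast that the trifluoromethyl member would have the lower barrier holds: the barrier in electronic energy above the separated molecules at ωB97M-V/def2-TZVP//B3LYP-D3(BJ)/def2-SVP in the gas phase for the isopropoxy member, 5.7 kcal/mol, is higher than that for the trifluoromethyl member, 2.0 kcal/mol. On the size of the gap, the blind forecast of 5.0 kcal/mol for the gap by which the trifluoromethyl member would lie below the other, both barriers taken in electronic energy above the separated molecules at ωB97M-V/def2-TZVP//B3LYP-D3(BJ)/def2-SVP in the gas phase, came out 1.3 kcal/mol too large, which counts as a hit. In the calculation, with the group on C9 exchanged, the barrier in electronic energy above the separated molecules at ωB97M-V/def2-TZVP//B3LYP-D3(BJ)/def2-SVP in the gas phase of the isopropoxy member lies 3.7 kcal/mol above that of the trifluoromethyl member.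

Now the two transition states. O10 is bonded directly to C9. The bond to ask about at this point is O10-C7. In the optimised structures, O10-C7 at the transition state of the trifluoromethyl member, 2.25 Å, is longer than that bond at the transition state of the isopropoxy member, 2.10 Å. The bond orders are of Wiberg's kind, in the IAO basis, at B3LYP-D3(BJ)/def2-SVP. On that measure, the share of its change in bond order that O10-C7 has made at the transition state of the isopropoxy member, 24%, is larger than that at the transition state of the trifluoromethyl member, 15%.

Then comes C5-O2, the new bond at the ketene carbon, two bonds along the chain from C9. Computed for this bond, C5-O2 at the transition state of the isopropoxy member, 1.84 Å, is shorter than that bond at the transition state of the trifluoromethyl member, 1.91 Å. In bond order, the share of its change in bond order that C5-O2 has made at the transition state of the isopropoxy member, 40%, is larger than that at the transition state of the trifluoromethyl member, 32%.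

Within each transition state the two new bonds can be set side by side. For the first structure, C5-O2 at the transition state of the isopropoxy member, 1.84 Å, is shorter than O10-C7, 2.10 Å. For the second, O10-C7 at the transition state of the trifluoromethyl member, 2.25 Å, is longer than C5-O2, 1.91 Å. Both structures can also be placed along the path. The transition state is early in both members.

Each step ends at its ring, `CC(C)OC1=CC(=O)O[C@@](C)(CC(F)(F)F)O1` and `C[C@@]1(CC(F)(F)F)OC(=O)C=C(C(F)(F)F)O1`. For these two ends, the reaction energy in electronic energy between the separate, relaxed molecules of the two sides at ωB97M-V/def2-TZVP//B3LYP-D3(BJ)/def2-SVP in the gas phase for the trifluoromethyl member, -27.2 kcal/mol, is lower than that for the isopropoxy member, -16.3 kcal/mol. A second pair of barrier values stands beside the first. The barrier in electronic energy above the separated molecules at B3LYP-D3(BJ)/def2-SVP in the gas phase for the isopropoxy member, 0.0 kcal/mol, is higher than that for the trifluoromethyl member, -4.1 kcal/mol.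

And the C5-O2 distance at the transition state, how does it go with the barrier in this pair?

In this pair the lower barrier in electronic energy above the separated molecules at ωB97M-V/def2-TZVP//B3LYP-D3(BJ)/def2-SVP in the gas phase goes with the longer C5-O2 distance at the transition state.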